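In the reactant of `COc1ccc([C:1]2=[C:4](Cl)[CH2:6][O:9][C:3](=O)[CH2:2]2)cc1>>COc1ccc([C:1]([C:4](Cl)=[CH2:6])=[CH2:2])cc1.O=[C:3]=[O:9]`, C1 carries a para-methoxyphenyl group, C4 carries a chlorine atom, and these two carbons share the ring double bond. The step drawn here, read from left to right, is a retro-hetero-Diels-Alder loss of carbon dioxide from a 3,6-dihydro-2-pyranone to a diene. The reactant `COc1ccc([C:1]2=[C:4](Cl)[CH2:6][O:9][C:3](=O)[CH2:2]2)cc1` is a cyclic ester with a six-membered ring, running from C1 through C2, C3, O9 and C6 to C4. C2 and C6 are methylene carbons: C2 lies between C1 and the carbonyl carbon C3, and C6 lies between C4 and the ester oxygen O9. Each substituent stands one atom away from a bond that breaks, the aryl group by way of C1 next to C2 and the chlorine by way of C4 next to C6. Two ring bonds break, C2-C3 and C6-O9, and the ring opens into two molecules. C3 and O9 leave with the carbonyl oxygen as carbon dioxide `O=[C:3]=[O:9]`, where O9-C3 rises to a double bond. The chain C2, C1, C4, C6 makes up the diene `[CH2:6]=[C:4](Cl)[C:1](=[CH2:2])c1ccc(OC)cc1`, with a methylene end at C2 and another at C6. In this diene C1-C2 rises to a double bond and C4-C6 rises to a double bond, while C1-C4 drops to a single bond. Nothing was optimised in a solvent model: the gas-phase geometries are kept, and the energy in such a model is computed on them as they are; barriers are heights above the reactant at its lowest located minimum; all barriers rest on electronic energies from B3LYP-D3(BJ)/def2-SVP. This step has a barrier of 37.5 kcal/mol in the gas phase and one of 36.0 kcal/mol in a conductor-like polarizable continuum model of toluene: the change of medium shifts the barrier by -1.5 kcal/mol. Looking at all 493 counted steps of this class, eight of ten shifts lie from -2.2 kcal/mol to -0.4 kcal/mol, around a median of -1.2 kcal/mol; this step is one of the counted; it lies within that span. Should a further step of the class come up, to get the barrier in the conductor-like model of toluene, take 1.2 kcal/mol off the one in the gas phase, the margin being 1.0 kcal/mol, the span's greatest distance from the median; that margin is on the change of medium alone; more than half of the median shift is margin here (1.0 kcal/mol of 1.2 kcal/mol): the direction carries to a further step, the size much less so. With this step's own numbers the rule reads 37.5 kcal/mol less 1.2 kcal/mol, or 36.3 kcal/mol, beside 36.0 kcal/mol computed in the conductor-like model of toluene, a distance of 0.3 kcal/mol, inside the margin; with nothing taken off the gap would be 1.5 kcal/mol.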